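Which groups sit on the reacting atoms of `CCC(=O)[N:9]=[S:1](CC)[CH2:3][CH3:7]>>CCC(=O)[NH:9][S:1]CC.[CH2:3]=[CH2:7]`?

As drawn, from left to right, this step is a syn elimination of a sulfilimine over five centres, the nitrogen taking the beta hydrogen, giving an alkene and a sulfenamide.

What does each reacting atom carry on the left? The single molecule there has N9 joined to S1 by a double bond, and N9 also bears a propanoyl group and no hydrogen. S1 bears two ethyl groups. C3 and C7 make up one of them: C3 stands on S1 and bears two hydrogens, and C7 is the methyl end, with H7 among its three hydrogens.

Which bonds change? H7-N9 forms, and H7-C7 and C3-S1 break. C7-C3 rises to a double bond.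

What is new on the right? One product is ethene, `[CH2:3]=[CH2:7]`. The other is `CC[S:1][NH:9]C(=O)CC`, where N9 now bears the former H7, the propanoyl group and S1 through a single bond, and S1 bears one ethyl group beside N9.

Harmonic frequencies, geometries and energies all come from B3LYP-D3(BJ)/def2-SVP, gas phase; both barriers are heights above the reactant at its lowest located minimum; throughout this class one molecule passes through the saddle point.

No vibration is ever at rest; what all of them keep at absolute zero is the zero-point energy, and its change enters the barrier.

This step's barrier: 24.8 kcal/mol in electronic energy, 20.8 kcal/mol with zero-point energy; the correction is -4.0 kcal/mol.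

95 steps counted for the class: a median correction of -3.7 kcal/mol, four in five between -3.9 kcal/mol and -3.5 kcal/mol; this step's correction lies under that range.

Taking 3.7 kcal/mol off the electronic barrier of each of these steps gave the one with zero-point energy to within 0.2 kcal/mol in at least four cases in five: the margin to keep.

On this step the rule predicts 21.1 kcal/mol, the calculation finds 20.8 kcal/mol, 0.3 kcal/mol away, outside the margin. With the geometries unchanged, a better level, ωB97M-V/def2-TZVP, gives this step an electronic barrier of 35.8 kcal/mol.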